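How close can someone get to this step, `O=C(C[CH2:5][N+:1]#[C-:6])C(F)(F)F>>O=C(C[CH2:5][C:6]#[N:1])C(F)(F)F`, from the drawing alone?

Let us begin with what the forecaster had in front of it. It could see the structures, the bonds that change, the level, the medium and the question asked. It could see no number from the calculation. The drawing names the bonds, and it gives no height and no length, so anything further had to be reasoned out. Let us look at the drawing the same way.

As drawn, from left to right, this step is a rearrangement of an isocyanide to a nitrile.

In the reactant `[C-:6]#[N+:1][CH2:5]CC(=O)C(F)(F)F`, C5 is a methylene end bonded to N1, and N1 is triply bonded to the terminal carbon C6. A second methylene group links C5 to a ketone carbon, and that carbon bears the trifluoromethyl group. In the product `[N:1]#[C:6][CH2:5]CC(=O)C(F)(F)F`, C5 is bonded to C6, and N1 is now the terminal atom. So C5-C6 forms and C5-N1 breaks, and the ketone end of the chain stays as drawn.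

The forecaster pictured C5 migrating from N1 to C6 in one concerted move. It expected C5 to bridge both atoms at the saddle point and to travel as a partly cationic fragment. The forecaster reasoned that the trifluoromethyl ketone would withdraw electrons inductively and destabilise positive character on C5. It expected the barrier to lie slightly above that of an unactivated alkyl case. The forecaster expected a roughly symmetric saddle point with C5 over the middle of the triple bond. C5-N1 should be stretched from its normal single-bond length, and C5-C6 should still be long. The forecaster judged the transition state to be central.

Now we can open the calculation, and we start with the height of the climb. Barriers are counted from the minimum at the reactant end of the path; unless something else is named they are given in free energy (low modes after Grimme, 1 M), in the gas phase, at ωB97M-V/def2-TZVP//B3LYP-D3(BJ)/def2-SVP. Read the next sentence through to its end, and keep its final value in mind. Keeping the structures of the saddle point and of the minima on both sides as B3LYP-D3(BJ)/def2-SVP gave them, the barrier in free energy (low modes after Grimme, 1 M) above the minimum at the reactant end of the path in the gas phase is 42.0 kcal/mol at B3LYP-D3(BJ)/def2-SVP, 38.9 kcal/mol at B3LYP/6-31G(d), 37.3 kcal/mol at M06-2X/6-311+G(d,p), 42.2 kcal/mol at PBE0-D3(BJ)/def2-SVP and 36.2 kcal/mol at ωB97M-V/def2-TZVP. The blind forecast of 38.0 kcal/mol for the barrier in free energy (low modes after Grimme, 1 M) above the minimum at the reactant end of the path at ωB97M-V/def2-TZVP//B3LYP-D3(BJ)/def2-SVP in the gas phase was 1.8 kcal/mol too high, which counts as a hit. Across the whole step, the calculation has a reaction energy of -20.6 kcal/mol in free energy (low modes after Grimme, 1 M) between the minima at the two ends of the path at ωB97M-V/def2-TZVP//B3LYP-D3(BJ)/def2-SVP in the gas phase.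

Next we look at the saddle point itself, which has a single imaginary frequency of 463i cm-1. Of the stretching of the two forming and breaking bonds in the imaginary mode, C5-N1 makes up 58%.

Take the bond that forms. The optimised structures have a C5-C6 distance of 1.46 Å at the product end of the path and a C5-C6 distance of 1.79 Å at the transition state. The forecast of 1.95 Å for C5-C6 was 0.16 Å too long.

Now the bond that breaks. The computed path starts from a C5-N1 distance of 1.42 Å at the reactant end of the path and passes through a C5-N1 distance of 1.84 Å at the transition state. The forecast of 1.85 Å for C5-N1 was 0.01 Å too long, which counts as a hit.

Lengths are one way to describe the saddle point, and bonding is another, so we need one definition. By bond order is meant the Wiberg bond order in the IAO basis, by charge the IAO charge, at B3LYP-D3(BJ)/def2-SVP. The saddle point has a bond order of 0.55 for C5-C6 at the transition state and a bond order of 0.46 for C5-N1. Measured along the path, C5-C6 has covered 51% of the way to its product bond order, and C5-N1 has covered 56% of the way to its product bond order. The two forming and breaking bonds have made 53% of their change in bond order on average. At the transition state, C5-N1 and C5-C6 are about equally far along. The path has a single stage.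

That brings us to the position of the saddle point. The blind forecast that the transition state would be central holds: the saddle point is central.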